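Exam question: for the step `CCO[C:1](=[CH2:3])[CH-:9][N+:8]#[C:5]C>>CCO[C:1]1=[CH:9][N:8]=[C:5](C)[CH2:3]1`, what does "the barrier" stand for, and how many numbers can that one word cover?

The bond to be made is C5-C3, and no drawn bond breaks outright. In the reactant, C3 is the methylene end of the double bond to C1, and C1 also carries the ethoxy group. C5 carries the methyl group and is triple-bonded to N8, which bears the formal plus charge, while C9 bears the formal minus charge. As C5-C3 closes, C1-C3 drops to a single bond and C9-C1 rises to a double bond. C5-N8 is drawn triple on the left and double on the right. The product `CCOC1=CN=C(C)C1` is neutral and holds a five-membered ring.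

As drawn, from left to right, this step is a 1,5-electrocyclisation of a C-vinyl nitrile ylide.

How high is the saddle point between these two structures? From which point is its height counted? What becomes of that height when the level of theory changes, and when a continuum takes the place of the empty surroundings?

To begin, unless something else is named, an energy here is an electronic energy at ωB97M-V/def2-TZVP on geometries from B3LYP-D3(BJ)/def2-SVP in the gas phase, and a barrier is counted from the reactant at its lowest located minimum. On this convention the calculation arrives at a barrier of 14.6 kcal/mol in electronic energy above the reactant at its lowest located minimum at ωB97M-V/def2-TZVP//B3LYP-D3(BJ)/def2-SVP in the gas phase.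

One molecule reacts here, and the path begins in a minimum of its own at the reactant end. Counted from that point, the calculation arrives at a barrier of 10.0 kcal/mol in electronic energy above the minimum at the reactant end of the path at ωB97M-V/def2-TZVP//B3LYP-D3(BJ)/def2-SVP in the gas phase.

Now the geometries stay as they are and only the level of theory changes. Across the levels, the barrier in electronic energy above the reactant at its lowest located minimum in the gas phase, always with the saddle point and the minima on both sides as optimised at B3LYP-D3(BJ)/def2-SVP, comes to 16.4 kcal/mol at B3LYP-D3(BJ)/def2-SVP, 14.9 kcal/mol at B3LYP-D3(BJ)/6-31G(d), 17.4 kcal/mol at M06-2X/def2-TZVP, 15.4 kcal/mol at PBE0-D3(BJ)/def2-TZVP and 14.6 kcal/mol at ωB97M-V/def2-TZVP. Each shift is taken against the level on which the geometries were optimised. In electronic energy in the gas phase, the change from B3LYP-D3(BJ)/def2-SVP to B3LYP-D3(BJ)/6-31G(d)//B3LYP-D3(BJ)/def2-SVP lowers the barrier, counted from the reactant at its lowest located minimum, by 1.5 kcal/mol. In electronic energy in the gas phase, the change from B3LYP-D3(BJ)/def2-SVP to PBE0-D3(BJ)/def2-TZVP//B3LYP-D3(BJ)/def2-SVP moves the barrier, counted from the reactant at its lowest located minimum, by 1.0 kcal/mol, which counts as about the same.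

Last comes the medium, where two continuum models stand for each of two solvents. Going from the gas phase to a conductor-like polarizable continuum model of acetonitrile at B3LYP-D3(BJ)/def2-SVP, in electronic energy, moves the barrier, counted from the reactant at its lowest located minimum, by 0.8 kcal/mol, which counts as about the same. Going from the gas phase to the SMD (solvation model based on density) continuum model of acetonitrile at B3LYP-D3(BJ)/def2-SVP, in electronic energy, moves the barrier, counted from the reactant at its lowest located minimum, by 0.7 kcal/mol, which counts as about the same. Going from the gas phase to a conductor-like polarizable continuum model of toluene at B3LYP-D3(BJ)/def2-SVP, in electronic energy, moves the barrier, counted from the reactant at its lowest located minimum, by 0.5 kcal/mol, which counts as about the same. Going from the gas phase to the SMD (solvation model based on density) continuum model of toluene at B3LYP-D3(BJ)/def2-SVP, in electronic energy, moves the barrier, counted from the reactant at its lowest located minimum, by 0.3 kcal/mol, which counts as about the same.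

Where does the step lead? The ring closure has a -51.4 kcal/mol reaction energy in electronic energy between the minima at the two ends of the path at ωB97M-V/def2-TZVP//B3LYP-D3(BJ)/def2-SVP in the gas phase. It also has a -43.7 kcal/mol reaction energy in electronic energy between the minima at the two ends of the path at B3LYP-D3(BJ)/def2-SVP in the gas phase.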